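`[BH3-:9][NH3+:8].CCC[C@@H](C)[CH:2]=[O:5]`

Bonds to make, H8-O5 and H9-C2, and bonds to break, H8-N8 and B9-H9, all carry labels on their heavy atoms in the reaction as drawn: `[BH3-:9][NH3+:8].CCC[C@@H](C)[CH:2]=[O:5]>>[BH2:9][NH2:8].CCC[C@@H](C)[CH2:2][OH:5]`. As drawn, from left to right, this step is a transfer of two hydrogens from an amine borane to a carbonyl group.

Take the left-hand side. `[BH3-:9][NH3+:8]` is the amine borane: one boron, B9, bonded to one nitrogen, N8. As drawn, B9 bears three hydrogens and a formal negative charge, and N8 bears three hydrogens and a formal positive charge. One hydrogen on each of these atoms is named here after the atom it leaves: H9 on boron and H8 on nitrogen. The other two on each atom stay where they are, on B9 and on N8, in the product `BN`, which is drawn with no formal charges.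

`CCC[C@@H](C)[CH:2]=[O:5]` is the aldehyde partner. Its carbonyl carbon C2 is double-bonded to O5 and carries one unnamed hydrogen of its own. The third substituent on C2 is a stereocentre carbon bearing a methyl group, a propyl chain and one hydrogen. So C2 has a branched carbon right next to it, and O5 is bonded to C2 alone. That stereocentre is not one of the reacting atoms, and it is drawn the same way on both sides. The methyl group and the propyl chain also read the same on both sides.

Now walk the atoms across. H8 leaves N8 and ends up on O5: H8-N8 breaks and H8-O5 forms. H9 leaves B9 and ends up on C2: B9-H9 breaks and H9-C2 forms. The amine borane gives up two hydrogens, one from each of its two central atoms, and the aldehyde takes them up, one on each end of its carbonyl group. C2-O5 drops to a single bond.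

On the right stands the alcohol `CCC[C@@H](C)[CH2:2][OH:5]`. Here C2 bears two hydrogens, the former H9 and its original one, and O5 bears the former H8, which makes this a primary alcohol with the same branched carbon next to C2. B9 and N8 stay bonded to each other, and each keeps two hydrogens.

At B3LYP-D3(BJ)/def2-SVP in the gas phase: electronic energies, counted from the complex of the two partners; a bond's progress is the share made of its change in Wiberg bond order between the path's two ends. The barrier comes to 11.7 kcal/mol, the reaction energy to -14.3 kcal/mol. At the saddle point H8-O5 measures 1.35 Å (bond order 0.30), H9-C2 measures 1.42 Å (bond order 0.40), H8-N8 measures 1.15 Å (bond order 0.59) and B9-H9 measures 1.35 Å (bond order 0.55). The 166 steps of its class, computed alike, have a median of 38% for how far the four forming and breaking bonds have come at the saddle point, and eight of ten lie between 34% and 40%; here it is 36% on the mean: this step lies inside that span. Halved at the median of their reaction energies, -16.4 kcal/mol, these steps show a median of 36% at the saddle points of the more downhill half and of 39% in the other half: in this class the bonds have come less far at the saddle points of the more downhill steps; this step is of the less downhill half. Its class beside two others computed alike, in the order of their median reaction energies; each gives that median and the median of how far the bonds have come at the saddle points: a loss of carbon dioxide from a dioxazolone to an isocyanate (the Lossen type), 255 steps: -46.1 kcal/mol, 45%; this step's class, 166 steps: -16.4 kcal/mol, 38%; a [2+2] cycloreversion of a beta-lactam to an alkene and an isocyanate, 36 steps: +13.8 kcal/mol, 66%. A next step of this step's class has 4 points to allow for around the class's median: eight of ten or more of its steps keep within that; less far the more downhill that next step is.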